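Which bonds have to be made and broken in `O=[S@@:8](c1cccc(Cl)c1)[O:1][CH2:3][C:7]#[CH:5]>>O=[S@:8](c1cccc(Cl)c1)([CH:5]=[C:7]=[CH2:3])=[O:1]`? As drawn, from left to right, this step is a [2,3] rearrangement of a propargyl sulfinate to an allenyl sulfone. C5-S8 forms and C3-O1 breaks. What do you start from? In the sulfinate, S8 carries a doubly bonded oxygen, a meta-chlorophenyl ring and O1. O1 links S8 to C3, a methylene carbon joined to the alkyne carbon C7. C7 is triply bonded to C5, the terminal carbon, which bears one hydrogen. And what do you end with? In the sulfone, S8 carries two doubly bonded oxygens, one of them O1, along with the meta-chlorophenyl ring and C5. O1-S8 rises to a double bond, and C7-C3 rises to a double bond. C5-C7, a triple bond in the sulfinate, is a double bond in the sulfone. C5, C7 and C3 make up the allene: C3 is its methylene end and C5 keeps its hydrogen beside the new bond to S8. At the saddle point, S8, O1, C3, C7 and C5 form a ring of five atoms. Each barrier stands above the reactant at its lowest located minimum; a solvent model enters by single points alone, on the geometries optimised in the gas phase; one level serves throughout, B3LYP-D3(BJ)/def2-SVP, and the energies are electronic. In the gas phase this step's barrier is 32.6 kcal/mol; in a conductor-like polarizable continuum model of toluene it is 31.7 kcal/mol; the shift with the change of medium is -0.9 kcal/mol. With 79 steps of this class counted, a median shift of -1.0 kcal/mol is found, and a span of -1.6 kcal/mol to -0.7 kcal/mol for eight of ten; this step belongs to those counted and lies within that span. If a further step of this class is in question, the estimate of the barrier in the conductor-like model of toluene is the value in the gas phase less 1.0 kcal/mol, plus or minus 0.6 kcal/mol, the span's greatest distance from the median; the margin takes up the spread of the shift: how near a continuum model comes to a real solvent is another matter; more than half of the median shift is margin here (0.6 kcal/mol of 1.0 kcal/mol): the direction carries to a further step, the size much less so. Taking this step as the case, 32.6 kcal/mol less 1.0 kcal/mol is 31.6 kcal/mol; computed in the conductor-like model of toluene, the barrier is 31.7 kcal/mol; the two lie 0.1 kcal/mol apart, inside the margin; the barrier in the gas phase, left as it is, lies 0.9 kcal/mol from the value computed in the conductor-like model of toluene.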